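Two drawings go up on the board: `[CH2:9]=[NH+:4][CH2-:3].N[C:11](=O)[CH3:5]>>N[C:11](=O)[CH2:3][NH:4][CH2:9][CH3:5]`, which we call the first reaction, and `C[C:8]#[CH:12].[CH3:6][CH:2]=[CH2:15]>>C[C:8](=[CH2:12])[CH2:15][CH:2]=[CH2:6]`, which we call the second reaction. Between the insertion of an azomethine ylide into the carbon-carbon bond of acetamide and the passage of a hydrogen from propene to propyne alongside a new carbon-carbon bond, which has the higher barrier in electronic energy, which in free energy, and how does the gap between the two barriers change from the one kind of energy to the other?

We begin on the left side of the first reaction, where two molecules stand. One is the parent azomethine ylide, a chain of three heavy atoms with carbon at each end and nitrogen in the middle. The other is acetamide, a methyl group on a carbonyl carbon that also bears an amino group. The chain of the ylide runs C9, N4, C3. C9 is a methylene end, joined to N4 by a double bond. N4 carries one hydrogen and a formal plus charge. C3 is a methylene with a formal minus charge, joined to N4 by a single bond. On acetamide, C11 is the carbonyl carbon and C5 the methyl carbon, and the oxygen and the amino nitrogen carry no labels at all. Acetamide has one carbon-carbon bond, the one between C5 and C11, and the drawing takes it apart. C5-C11 breaks. C3-C11 forms, and the amide carbon now stands on the methylene that held the minus charge. C9-C5 forms, and the methyl carbon now stands on the other end of the chain. C9-N4 drops to a single bond. Going round the reacting atoms we pass C3, N4, C9, C5 and C11 and arrive at C3 again, which gives a ring of five atoms at the saddle point.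

The right side holds a single molecule. N4 is now a neutral amine nitrogen with its one hydrogen and two carbon neighbours. On one side of it stands an ethyl group, C9 bearing the methyl carbon C5. On the other side stands C3, and C3 bears the amide carbon C11 with its oxygen and its amino group. What is there at the end that was absent at the start is an ethyl group on nitrogen and a methylene between nitrogen and the amide carbon. The double bond between carbon and nitrogen has gone, and the two formal charges with it. Counting bonds to hydrogen on the left, we find five on the ylide and five on acetamide.

The second reaction is all carbon and hydrogen. On the left stand propyne and propene, three carbons each. In propyne, C8 and C12 share a triple bond; C8 bears a methyl group and C12 bears one hydrogen. In propene, C15 is the methylene end of the double bond, C2 is its inner carbon, and C6 is the methyl carbon on C2. We call one hydrogen of that methyl group H6. Bonds to hydrogen number four on propyne and six on propene. C6-H6 breaks. H6-C12 forms, and C12 now carries two hydrogens. C15-C8 forms, and the two molecules are joined through carbon. C6-C2 rises to a double bond, C2-C15 drops to a single bond, and C8-C12 drops to a double bond. Going round the reacting atoms we pass H6, C6, C2, C15, C8 and C12 and arrive at H6 again, which gives a ring of six atoms at the saddle point. The right side holds one molecule of six carbons. Its chain runs from the methylene end C6 through C2 to the methylene C15 and on to C8, which bears the methyl group and the new methylene end C12. The triple bond has gone, and the molecule has two carbon-carbon double bonds, with C15 standing between them.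

Now we hold the two drawings side by side. The first reaction forms two carbon-carbon bonds and breaks one. The second reaction forms one carbon-carbon bond and one bond from carbon to hydrogen, and breaks one bond from carbon to hydrogen. The first reaction brings in nitrogen, oxygen and a pair of formal charges; the second reaction has none of these. The ring of reacting atoms has five members in the first reaction and six in the second reaction. Reading across the board, in the second reaction a hydrogen is among the atoms whose bonds form or break, in the first reaction none is; both start from two molecules and end as one; the two are paired because their electronic barriers lie within 5.0 kcal/mol, their heavy atoms within three, they share no molecule and are not of one class.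

Each left side shows its two partners as separate molecules. The level is ωB97M-V/def2-TZVP on geometries from B3LYP-D3(BJ)/def2-SVP in the gas phase throughout; each barrier is counted from the separated molecules. Zero-point and thermal terms come from a frequency calculation at B3LYP-D3(BJ)/def2-SVP, at 298.15 K. For the first reaction, in kcal/mol: 40.5 in electronic energy, 42.5 with zero-point energy, 41.2 as an enthalpy, 55.4 as a free energy (harmonic, 1 atm), 53.1 as a free energy (low modes after Grimme, 1 M). The barrier of the second reaction, kind by kind, in kcal/mol: 35.9 (electronic energy), 35.3 (with zero-point energy), 34.2 (enthalpy), 46.6 (free energy, harmonic, 1 atm), 44.7 (free energy, low modes after Grimme, 1 M).

Both right sides show one molecule, and both left sides two. Moving the standard state from 1 atm to 1 M lowers both free-energy barriers by 1.9 kcal/mol at 298.15 K (RT ln 24.46): in each reaction two molecules become one saddle point. What is left of the last step once the standard state is set aside, -0.4 in the first reaction and 0.0 kcal/mol in the second, is the low modes' treatment after Grimme.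

In electronic energy the first reaction's barrier is the higher by 4.6 kcal/mol, in free energy (low modes after Grimme, 1 M) by 8.4 kcal/mol: the gap has grown by 3.8 kcal/mol. Zero-point energy changes the first reaction's barrier less the second's by +2.6, the step to enthalpy by -0.2, the step to free energy by +1.8 and the last step by -0.4 kcal/mol: +3.8 kcal/mol in all, from +4.6 kcal/mol in electronic energy to +8.4 kcal/mol in free energy (low modes after Grimme, 1 M); a plus raises the first reaction's barrier against the second's. No other step moves the gap as far as zero-point energy does; that step leads in 57 of every 100 pairs of this kind (a hydrogen at the changing bonds in one reaction alone; both from two molecules to one) drawn as this one is, computed alike, in which one step leads at all. Zero-point energy shifts the second reaction's barrier by -0.6 and the first reaction's by +2.0 kcal/mol; 2.6 kcal/mol lies between the two steps, and the lower one is the second reaction's.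

C6-H6 sits on the methyl carbon of propene, the carbon joined to C2, and breaks in the second reaction. Above 2,500 cm-1 the first reaction has ten modes in the two separate molecules and ten at the saddle point, the second ten and nine; in both the first count equals the number of bonds to hydrogen atoms; the second reaction has one such mode fewer at its saddle point and one bond to hydrogen that breaks, C6-H6; the first reaction has none fewer and none that breaks. Every hydrogen of the first reaction keeps its atom, and in the second reaction every hydrogen but H6 does too. Of the two zero-point steps the modes above 2,500 cm-1 give -0.8 in the first reaction and -4.5 kcal/mol in the second, 3.7 kcal/mol apart, the lower in the second reaction; all other modes together give +2.8 in the first and +3.9 kcal/mol in the second. Our own pair has its one travelling hydrogen, H6, in the second reaction, passing from C6 to C12. The zero-point step is the lower where a hydrogen is among the atoms whose bonds form or break, as in 67 of 100 pairs of this kind; here every pair of the kind is counted, whichever step leads, and only the two zero-point steps are compared. The modes above 2,500 cm-1 are the stretches of the bonds to hydrogen; in the second reaction the hydrogen whose bond breaks has no such stretch at the saddle point, and that stretch's zero-point energy comes off the barrier; of the 3.7 kcal/mol that the modes above 2,500 cm-1 put between the two zero-point steps, all other modes together take back 1.1 kcal/mol.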